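`C[C:4](=O)[O:7]/[C:5](C)=[CH:9]\[C:8](C)=[N:1]\C(F)(F)F>>C[C:4](=O)[N:1](C(F)(F)F)/[C:8](C)=[CH:9]\[C:5](C)=[O:7]`

`C/[N:1]=[C:8](C)/[CH:9]=[C:5](/C)[O:7][C:4](C)=O>>C[N:1](/[C:8](C)=[CH:9]\[C:5](C)=[O:7])[C:4](C)=O`

One class holds both reactions shown: taken from left to right as drawn, either one is a 1,5-shift of an acyl group from oxygen to nitrogen.

Common to both reactions is a labelled chain of five atoms, N1, C8, C9, C5 and O7, and an acetyl group whose carbonyl carbon is C4. On the left-hand side, in the trifluoromethyl member and the methyl member alike, stands an enol acetate that also carries an imine: the acetyl group is attached through O7, and N1 is the imine nitrogen. On the right-hand side stands an enone that also carries an amide: O7 is the ketone oxygen, and N1 is the amide nitrogen, bearing the acetyl group. The right-hand side has the new bond N1-C4, and O7-C4 is lost. C8-C9 rises to a double bond, and C5-O7 rises to a double bond. N1-C8 drops to a single bond, and C9-C5 drops to a single bond. The one group changed between the members is the group on N1: trifluoromethyl in the trifluoromethyl member, methyl in the methyl member. On both sides of each reaction, that group sits directly on N1, an atom whose bonds change. N1 joins it to C8 on the left-hand side, and to C8 and C4 on the right-hand side.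

A difference of 1.0 kcal/mol or less is too close to call; above that, the lower reaction energy is the more negative or less positive one; what is compared throughout is the electronic reaction energy at B3LYP-D3(BJ)/def2-SVP; either member's reaction energy is a difference between the reactant and the product, each at its lowest located minimum: right-hand side less left-hand side; reactants and products keep their gas-phase structures, and the solvent model is applied to these in a single-point calculation.

For the reaction energy in the gas phase the calculation returns -2.8 kcal/mol for the trifluoromethyl member and -11.1 kcal/mol for the methyl member: the methyl member is lower in reaction energy by 8.3 kcal/mol.

The trifluoromethyl member has a reaction energy of -3.1 kcal/mol in a conductor-like polarizable continuum model of toluene, the methyl member one of -11.9 kcal/mol: a difference of 8.8 kcal/mol, and the methyl member lies lower.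

The methyl member's reaction energy less the trifluoromethyl member's equals the energy of an exchange on paper, in which the methyl member's reaction runs forwards and the trifluoromethyl member's backwards.

The step from the gas phase to the conductor-like model of toluene changes the reaction energy of the trifluoromethyl member by -0.3 kcal/mol and that of the methyl member by -0.8 kcal/mol: the difference goes from -8.3 kcal/mol to -8.8 kcal/mol, a change of 0.5 kcal/mol.

From 147 reactions of this class 168 pairs were formed and counted: the median sizes are 1.0 kcal/mol for the shift of a reaction energy and 0.6 kcal/mol for the change of a difference; in eight pairs out of ten the change stays at 1.2 kcal/mol or less; for the 107 pairs that can be ranked in the gas phase, the ranking in the conductor-like model of toluene is the same in 95, reversed in none and too close to call in 12; that count includes this pair.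

If the pair is a new one of this class, no correction is applied: the difference in the gas phase is taken over in the conductor-like model of toluene, and eight times out of ten that misses by 1.2 kcal/mol or less; the ranking is kept in 95 of 107 ranked pairs; single reaction energies are shifted more, but less than twice as much: 1.0 kcal/mol against 0.6 kcal/mol in the median; the accuracy of the continuum model is not what these counts test.

This pair's own difference changes by 0.5 kcal/mol between the two settings, within the rule's 1.2 kcal/mol; the ranking is the same both times: the methyl member lies lower in the gas phase and in the conductor-like model of toluene.

How often such an estimate holds was counted on some computed cases of the class; for further cases it may hold less often.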